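`COC(=O)[N:8]=[N+:5]=[N-:9].C[Se][CH:6]=[CH2:2]`

Let us begin at the board with what sits on the reacting atoms. N8 of the azide carries the ester group, and the chain runs through N5 to the terminal N9. On the other molecule, C6 carries the methylseleno group and C2 is a bare methylene end. Here is the step as drawn: `COC(=O)[N:8]=[N+:5]=[N-:9].C[Se][CH:6]=[CH2:2]>>COC(=O)[N:8]1[N:5]=[N:9][CH2:2][C@@H:6]1[Se]C`. Two bonds form, N8-C6 and N9-C2, and the product holds a five-membered ring of N8, N5, N9, C2 and C6.

The step drawn here, read from left to right, is a 1,3-dipolar cycloaddition of an azide to an alkene.

What height should we pencil in? The forecaster reasoned that the ester group and the selenium lone pair would narrow the frontier orbital gap. It also reasoned that a monosubstituted alkene would offer no special help, so the barrier should sit only somewhat under that of an unactivated pairing. For the energy of the whole step, the forecaster argued that two new sigma bonds would replace one carbon-carbon pi bond and one nitrogen-nitrogen pi bond. It expected a clearly exothermic step, short of an enormous release.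

Now we turn to the calculation. The setting, unless another is named: electronic energy, ωB97M-V/def2-TZVP//B3LYP-D3(BJ)/def2-SVP, the gas phase, with a barrier measured from the separated molecules. At the saddle point we find a barrier that comes to 20.9 kcal/mol above the separated molecules, in electronic energy at ωB97M-V/def2-TZVP//B3LYP-D3(BJ)/def2-SVP in the gas phase. The blind forecast of 18.0 kcal/mol for the barrier in electronic energy above the separated molecules at ωB97M-V/def2-TZVP//B3LYP-D3(BJ)/def2-SVP in the gas phase came out 2.9 kcal/mol too low.

Let us walk through the kinds of energy for this same saddle point. Next comes a barrier that comes to 21.9 kcal/mol above the separated molecules, in electronic energy with zero-point energy at ωB97M-V/def2-TZVP//B3LYP-D3(BJ)/def2-SVP in the gas phase. Going from electronic energy to electronic energy with zero-point energy at B3LYP-D3(BJ)/def2-SVP in the gas phase moves the barrier, counted from the separated molecules, by 1.0 kcal/mol: the two values count as about the same. Then we write down a barrier that comes to 21.5 kcal/mol above the separated molecules, in enthalpy at ωB97M-V/def2-TZVP//B3LYP-D3(BJ)/def2-SVP in the gas phase. The board now gets a barrier that comes to 34.0 kcal/mol above the separated molecules, in free energy (harmonic, 1 atm) at ωB97M-V/def2-TZVP//B3LYP-D3(BJ)/def2-SVP in the gas phase. Going from electronic energy to free energy (harmonic, 1 atm) at B3LYP-D3(BJ)/def2-SVP in the gas phase raises the barrier, counted from the separated molecules, by 13.1 kcal/mol. Treating the low modes after Grimme gives a barrier that comes to 35.3 kcal/mol above the separated molecules, in free energy (low modes after Grimme, 1 atm) at ωB97M-V/def2-TZVP//B3LYP-D3(BJ)/def2-SVP in the gas phase.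

The standard state of a free energy for dissolved species is the fixed concentration at which every molecule is counted. On that footing the harmonic treatment gives a barrier that comes to 32.1 kcal/mol above the separated molecules, in free energy (harmonic, 1 M) at ωB97M-V/def2-TZVP//B3LYP-D3(BJ)/def2-SVP in the gas phase. The Grimme treatment gives a barrier that comes to 33.4 kcal/mol above the separated molecules, in free energy (low modes after Grimme, 1 M) at ωB97M-V/def2-TZVP//B3LYP-D3(BJ)/def2-SVP in the gas phase.

From where do we count? Every barrier so far starts at the separated molecules. The two partners can also sit together in a complex, and from that minimum the calculation finds a barrier that comes to 26.9 kcal/mol above the complex of the two partners, in electronic energy at ωB97M-V/def2-TZVP//B3LYP-D3(BJ)/def2-SVP in the gas phase. For the free energy with Grimme's low modes, the same complex offers a barrier that comes to 28.4 kcal/mol above the complex of the two partners, in free energy (low modes after Grimme, 1 atm) at ωB97M-V/def2-TZVP//B3LYP-D3(BJ)/def2-SVP in the gas phase. How far apart do the two zeros lie? Counted from the complex of the two partners the barrier in electronic energy at B3LYP-D3(BJ)/def2-SVP in the gas phase is 8.6 kcal/mol higher than counted from the separated molecules. One caution: in a basis of this size each partner borrows the other's basis functions once the two are close, which lowers the complex and the transition state by a few kcal/mol against the separated molecules (basis-set superposition).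

That leaves the product side of the board. We read a reaction energy of -30.5 kcal/mol between the separate, relaxed molecules of the two sides, in electronic energy at ωB97M-V/def2-TZVP//B3LYP-D3(BJ)/def2-SVP in the gas phase. The blind forecast of -28.0 kcal/mol for the reaction energy in electronic energy between the separate, relaxed molecules of the two sides at ωB97M-V/def2-TZVP//B3LYP-D3(BJ)/def2-SVP in the gas phase came out 2.5 kcal/mol too high. We also have a reaction energy of -24.0 kcal/mol between the minima at the two ends of the path, in electronic energy at ωB97M-V/def2-TZVP//B3LYP-D3(BJ)/def2-SVP in the gas phase. We close with a reaction energy of -20.3 kcal/mol between the minima at the two ends of the path, in electronic energy at B3LYP-D3(BJ)/def2-SVP in the gas phase.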